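Which bonds have to be made and broken in `[CH:8]#[N+:9][S-:5].CO[C@H](C)[CH:1]=[O:4]>>CO[C@H](C)[C@@H:1]1[CH:8]=[N:9][S:5][O:4]1`, and what stands at the reacting atoms? As drawn, from left to right, this step is a 1,3-dipolar cycloaddition of a nitrile sulfide to a carbonyl group. This way round is one of two ways in which these two partners could add; calculation alone does not settle which way such partners take in an experiment. The bonds to be made are C8-C1 and S5-O4, and none breaks outright as drawn: C1-O4 drops to a single bond, and C8-N9, triple in the reactant, is double in the product. The nitrile sulfide `[CH:8]#[N+:9][S-:5]` is a chain of three heavy atoms: C8 carries one hydrogen, N9 a formal positive charge and S5 a formal negative charge. The aldehyde `CO[C@H](C)[CH:1]=[O:4]` has one hydrogen on C1, and C1 is bonded to a stereocentre that carries a methoxy group, a methyl group and a hydrogen. In the product `CO[C@H](C)[C@@H:1]1[CH:8]=[N:9][S:5][O:4]1`, the atoms C1, C8, N9, S5 and O4 make a five-membered ring with no formal charges. C1 is a new stereocentre there, drawn with one configuration. No structure was relaxed in a solvent model: each such model acts on the gas-phase geometries as they are; the level is B3LYP-D3(BJ)/def2-SVP throughout, and the kind of energy is electronic; a barrier is counted from the separated molecules. From the gas phase to a conductor-like polarizable continuum model of toluene this step's barrier goes from 9.7 kcal/mol to 11.7 kcal/mol, a shift of +2.0 kcal/mol with the change of medium. Taking the 52 counted steps of the class together, the median shift of the barrier is +1.9 kcal/mol; eight of ten lie between +1.2 kcal/mol and +2.7 kcal/mol; this step, itself not counted, lies within that span; such counts kept out most steps for which a remark of their own is given, as one is above. When a further step of the class is taken up, to get the barrier in the conductor-like model of toluene, add 1.9 kcal/mol to the one in the gas phase, plus or minus 0.8 kcal/mol, the span's greatest distance from the median; the margin is as wide as the shift scatters in the class and says nothing of a model's accuracy. Taking this step as the case, 9.7 kcal/mol plus 1.9 kcal/mol is 11.6 kcal/mol, beside 11.7 kcal/mol computed in the conductor-like model of toluene, a distance of 0.1 kcal/mol, inside the margin; with nothing added the gap would be 2.0 kcal/mol.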